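In `CC(C)C[C@@]1(C(N)=O)C[CH:2][C@H](c2cccs2)N1C(=O)c1ccc(C(F)(F)F)cc1.N#C[CH:4]=[CH2:7]>>CC(C)C[C@@]1(C(N)=O)C[C@H:2]([CH2:7][CH:4]C#N)[C@H](c2cccs2)N1C(=O)c1ccc(C(F)(F)F)cc1`, the ring carbon C2 of the substrate bears one hydrogen and the unpaired electron. One neighbour of C2 is a ring methylene; the other is a ring carbon that carries a thienyl group. Beyond that carbon stands the ring nitrogen, which bears a benzoyl group with a trifluoromethyl group in the para position. Acrylonitrile offers C7, a terminal methylene, and C4, which bears the cyano group. In kind, the step is an attack of a carbon radical on an alkene that bears an acceptor group. The bond that forms is C2-C7, and C7-C4 drops to a single bond. In the product the unpaired electron sits on C4, next to the cyano group.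

The forecaster reasoned that a dialkyl radical at C2 would be nucleophilic, and that the cyano group would make the alkene electron-poor. Such a polar match should keep the intrinsic barrier low. The forecaster expected a clearly exothermic step, and that should give an early transition state with a long forming bond. The forecaster argued that acrylonitrile would bind against the aromatic rings or near the primary amide. That binding should be partly lost at the reactive geometry, and the barrier should then be larger than one counted from separated partners.

The optimised transition state has C2-C7 of length 2.30 Å at the saddle, set against a C2-C7 distance of 1.54 Å at the product end of the path. The blind guess of 2.31 Å for C2-C7 at the transition state is 0.01 Å longer than the calculated value. The alkene bond comes with C7-C4 measuring 1.33 Å in the path's first minimum, a C7-C4 distance of 1.35 Å at the saddle and a C7-C4 distance of 1.49 Å at the path's product end.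

How high is the barrier? Energies are gas-phase electronic energy, measured from the two partners' complex. A neural network potential named OrbMol v2 provided the energies and coordinates. The calculation arrives at a barrier that comes to 6.1 kcal/mol. The blind forecast of 8.0 kcal/mol for the barrier lies 1.9 kcal/mol over the calculated value. The step closes with a reaction energy that comes to -28.1 kcal/mol from one end of the path to the other. The barrier starts from a single conformer and arrangement of the partners, and a lower one may exist. The potential aims to copy ωB97M-V/def2-TZVPD.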